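`C[CH:2]=[CH2:5].N=[C:8]=[O:4]`

Look at the ring in which the bonds change: at the saddle point the reacting atoms C2, C5, C8 and O4 form a ring of four atoms. You have two molecules, `C[CH:2]=[CH2:5]` and `N=[C:8]=[O:4]`. Where do they join? The methylene end C5 meets the central carbon C8, and C5-C8 forms. The methyl-bearing carbon C2 meets the oxygen, and C2-O4 forms. Inside the alkene, C2-C5 drops to a single bond. Inside the other partner, C8-O4 drops to a single bond, while the nitrogen stays outside the ring, still double-bonded to C8. What comes out is `[H]/N=[C:8]1\[O:4][CH:2](C)[CH2:5]1`, a ring of one oxygen and three carbons.

Where were the structures found? The saddle point and the minima on both sides of it were optimised at B3LYP-D3(BJ)/def2-SVP; every other level is a single point on those structures.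

Now the questions. How high is the barrier at the geometry's own level? What do the other two levels say of the same saddle point? And which way, and by how much, does each stand from the first?

You need a convention before any energy: unless something else is named, an energy here is an electronic energy at B3LYP-D3(BJ)/def2-SVP in the gas phase, and a barrier is counted from the separated molecules.

Take the barriers in turn. At the saddle point, the barrier in electronic energy above the separated molecules in the gas phase, always with the saddle point and the minima on both sides as optimised at B3LYP-D3(BJ)/def2-SVP, comes to 48.9 kcal/mol at B3LYP-D3(BJ)/def2-SVP, 52.9 kcal/mol at B3LYP/def2-SVP and 50.9 kcal/mol at ωB97M-V/def2-TZVP.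

Now the shifts, in that order of levels. With the same basis set, set against B3LYP-D3(BJ)/def2-SVP, B3LYP/def2-SVP//B3LYP-D3(BJ)/def2-SVP raises the barrier, counted from the separated molecules, by 4.0 kcal/mol, both in electronic energy in the gas phase. And the third level? Here, set against B3LYP-D3(BJ)/def2-SVP, ωB97M-V/def2-TZVP//B3LYP-D3(BJ)/def2-SVP raises the barrier, counted from the separated molecules, by 1.9 kcal/mol, both in electronic energy in the gas phase.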